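`O=[C:5]([CH:8]=[N+:4]=[N-:3])[CH2:6]Cc1cccc(F)c1`

Two carbon groups sit on the carbonyl carbon C5 of the diazo ketone in `O=[C:5]([CH:8]=[N+:4]=[N-:3])[CH2:6]Cc1cccc(F)c1>>[N:3]#[N:4].O=[C:5]=[CH:8][CH2:6]Cc1cccc(F)c1`: C8, which bears one hydrogen and the diazo unit through N4, and C6, a methylene carbon. As drawn, from left to right, this step is a Wolff rearrangement. C6 is joined to a second methylene group, and that group carries a benzene ring with a fluorine meta to the chain. The bond C8-N4 breaks, and N4 departs joined to N3; the pair leaves as dinitrogen, `[N:3]#[N:4]`, drawn with a triple bond between N4 and N3. The bond C6-C5 breaks as well: C6 passes from C5 to C8, and the new bond C6-C8 forms. C5-C8, a single bond in the diazo ketone, rises to a double bond. In the organic product, `O=[C:5]=[CH:8][CH2:6]Cc1cccc(F)c1`, C5 stands between the oxygen and C8 with a double bond to each, the arrangement of a ketene, and C8 bears one hydrogen and C6. A solvent model enters by single points alone, on the geometries optimised in the gas phase; barriers are heights above the reactant at its lowest located minimum; one level serves throughout, B3LYP-D3(BJ)/def2-SVP, and the energies are electronic. The barrier of this step is 42.8 kcal/mol in a conductor-like polarizable continuum model of acetonitrile, 43.6 kcal/mol in the SMD (solvation model based on density) continuum model of acetonitrile, a shift of +0.8 kcal/mol with the change of model. Among the steps counted for the class, 110 in all, the same change of model shifts the barrier by +0.6 kcal/mol in the median, and by +0.3 kcal/mol to +0.8 kcal/mol in eight of ten; this step belongs to those counted and lies at the upper edge of that span. When a further step of the class is taken up, the barrier in the conductor-like model of acetonitrile plus 0.6 kcal/mol serves as the estimate of the one in the SMD model of acetonitrile, plus or minus 0.3 kcal/mol, the farthest that the span runs from its median; such a margin leaves each model's own error aside. Taking this step as the case, 42.8 kcal/mol plus 0.6 kcal/mol is 43.4 kcal/mol; the barrier computed in the SMD model of acetonitrile is 43.6 kcal/mol; the gap, 0.2 kcal/mol, lies inside the margin; with nothing added the gap would be 0.8 kcal/mol. On the same geometries the more reliable ωB97M-V/def2-TZVP puts this step's gas-phase barrier 10.5 kcal/mol lower than B3LYP-D3(BJ)/def2-SVP does.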